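`C[N:3](C)[C:7][CH2:5]F`

The bonds at stake are H5-C7 and H5-C5, in `C[N:3](C)[C:7][CH2:5]F>>C[N:3](C)/[CH:7]=[CH:5]\F`. H5-C7 forms. H5-C5 breaks. The step drawn here, read from left to right, is a 1,2-shift of hydrogen in a singlet carbene. C7 is the carbene carbon and carries the dimethylamino group through N3; C5 carries the fluorine and H5. In the drawn product, C5-C7 rises to a double bond. Where does H5 stand at the saddle point? What becomes of the link between N3 and C7, which is drawn single on both sides? How high is the crossing, and where does the step end?

Take the hydrogen first. At the outset the calculation has H5-C5 at 1.10 Å at the reactant end of the path, and the path ends with H5-C7 at 1.09 Å at the product end of the path. The saddle point has lengths of 1.34 Å for H5-C7 and 1.34 Å for H5-C5 at the transition state. How far has each bond come there? By bond order is meant the Wiberg bond order in the IAO basis, by charge the IAO charge, at B3LYP-D3(BJ)/def2-SVP. The same structure carries a bond order of 0.43 for H5-C7 at the transition state and a bond order of 0.46 for H5-C5. H5-C7 stands at 45% of its change in bond order, and H5-C5 stands at 51% of its change in bond order. The transition state is central, and the path runs in one stage.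

The carbene carbon has two further bonds to consider, and at the saddle point the calculation locates a bond order of 1.48 for C5-C7 at the transition state and a bond order of 1.35 for N3-C7. Does H5 carry charge as it travels? The computed structures place 0.16 e on H5 at the reactant end of the path and 0.20 e on H5 at the transition state. C7, the receiving carbon, has -0.20 e on C7 at the reactant end of the path and -0.23 e on C7 at the transition state.

That leaves the energy of the crossing. For the energies, the level is ωB97M-V/def2-TZVP//B3LYP-D3(BJ)/def2-SVP in the gas phase and the energies are given in electronic energy with zero-point energy, unless something else is named; a barrier is counted from the reactant at its lowest located minimum. The calculation gives a barrier of 25.7 kcal/mol in electronic energy with zero-point energy above the reactant at its lowest located minimum at ωB97M-V/def2-TZVP//B3LYP-D3(BJ)/def2-SVP in the gas phase. For the two ends of the step, the computed result is a reaction energy in electronic energy with zero-point energy between the separate, relaxed molecules of the two sides at ωB97M-V/def2-TZVP//B3LYP-D3(BJ)/def2-SVP in the gas phase that comes to -24.9 kcal/mol.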